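`C[C:2]1=[CH:5][CH:1]=[CH:9]C1.FC(F)(F)[CH:8]=[O:7]>>C[C@@:2]12C[C@@H:9]([CH:1]=[CH:5]1)[O:7][C@@H:8]2C(F)(F)F`

`COC(=O)[C:2]1=[CH:5][CH:1]=[CH:9]C1.FC(F)(F)[CH:8]=[O:7]>>COC(=O)[C@@:2]12C[C@@H:9]([CH:1]=[CH:5]1)[O:7][C@@H:8]2C(F)(F)F`

The two reactions drawn here belong to one class: read from left to right, each is a hetero-Diels-Alder reaction of a diene with a heterodienophile.

Both the methyl member and the methoxycarbonyl member keep the same heterodienophile and the same diene skeleton. The heterodienophile is trifluoroacetaldehyde: C8 carries a hydrogen and a trifluoromethyl group and is double-bonded to O7. The diene is a cyclopentadiene, a five-membered carbon ring with the double bonds C2-C5 and C1-C9, joined by the single bond C5-C1; a methylene carbon, which carries no label, closes the ring between C9 and C2. Two bonds form in each reaction: C2-C8 joins one diene terminus to the carbonyl carbon, and C9-O7 joins the other terminus to the carbonyl oxygen. No bond breaks. C2-C5, C1-C9 and C8-O7 each drop to a single bond, and C5-C1 rises to a double bond. The one group that is changed stands on C2: a methyl group in the methyl member and a methoxycarbonyl group in the methoxycarbonyl member. C2 gains the bond to C8, so the changed group sits directly on an atom that gains a bond. Each product is a bridged bicyclic ether. C2 and C9 are its bridgeheads, linked by three bridges: the methylene carbon, the bridge through C5 and C1, and the bridge through C8 and O7. A new six-membered ring runs through C2, C5, C1, C9, O7 and C8.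

Both levels use one set of geometries, optimised at B3LYP-D3(BJ)/def2-SVP; at 1.0 kcal/mol or less a gap counts as too close to call; every barrier below is an electronic energy in the gas phase; for either member a barrier is the height above the separated molecules. The members are compared by their exo transition states, and the endo ones are left out.

The methyl member comes to a barrier of 16.6 kcal/mol at B3LYP/def2-SVP, the methoxycarbonyl member to one of 18.6 kcal/mol: the methyl member has the lower barrier, by 2.0 kcal/mol.

The barriers at B3LYP-D3(BJ)/def2-SVP are 8.6 kcal/mol for the methyl member and 10.0 kcal/mol for the methoxycarbonyl member; between the two lies a gap of 1.4 kcal/mol, the methyl member being the lower.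

From B3LYP/def2-SVP to B3LYP-D3(BJ)/def2-SVP the methyl member's barrier moves by -8.0 kcal/mol and the methoxycarbonyl member's by -8.6 kcal/mol; the gap, the methoxycarbonyl member's barrier less the methyl member's, goes from +2.0 kcal/mol to +1.4 kcal/mol: a move of 0.6 kcal/mol.

Taking the counted pairs of the class together, 509 pairs of 516 reactions, 7.2 kcal/mol is the median size of a barrier's move and 0.3 kcal/mol that of a gap's; eight of ten gaps move by 0.8 kcal/mol or less; where the gap is called at B3LYP/def2-SVP, in 349 pairs, the order holds at B3LYP-D3(BJ)/def2-SVP in 322, turns in 2 and is too close to call in 25; this pair is one of those counted.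

Where a further pair of the class comes in, the gap at B3LYP/def2-SVP carries over to B3LYP-D3(BJ)/def2-SVP as it is, within 0.8 kcal/mol in eight cases of ten; a single barrier is another matter: its median move, 7.2 kcal/mol, is at least twice the gap's, 0.3 kcal/mol; these numbers leave aside how near either level comes to the truth.

This pair's gap moves by 0.6 kcal/mol, within the allowance of 0.8 kcal/mol; and the order stands: the lower barrier is the methyl member's at B3LYP/def2-SVP and at B3LYP-D3(BJ)/def2-SVP.

How often such an estimate holds was counted on some computed cases of the class; for further cases it may hold less often.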